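`C/[CH:3]=[CH:2]\[CH:6]=[CH:9]/N`

Both reactions close the same four-membered ring. In each reactant a chain of four carbons, C3, C2, C6 and C9, carries two double bonds as drawn; C3 holds a methyl group and C9 holds an amino group. In each product C9-C3 is a new bond, C2-C3 and C6-C9 drop to single bonds, and C6-C2 rises to a double bond. The four reacting atoms form a ring of four at the saddle point.

The hydrogen member is `C/[CH:3]=[CH:2]\[CH:6]=[CH:9]/N>>C[CH:3]1[CH:2]=[CH:6][CH:9]1N`. The amino member is `C/[CH:3]=[CH:2]\[C:6](N)=[CH:9]/N>>C[C@H:3]1[CH:2]=[C:6](N)[C@@H:9]1N`. The one change is the group on C6: a hydrogen in one, a second amino group in the other. C6 is an inner carbon of the chain. It takes no part in the new bond itself, but it sits next to C9, which does.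

What does that extra group do to the height of the barrier? How long is the new bond at each saddle point? What charge sits on the two carbons that join, and where does the product lie in energy?

For the energies a convention is needed: the level is B3LYP-D3/TZVP in the gas phase and the energies are given in electronic energy, unless something else is named; a barrier is counted from the reactant as the data set optimised it on its own. The energies are the RGD1 data set's own, at B3LYP-D3/TZVP; the set assigned each saddle point to its reaction with a trained classifier and reports no path followed from any of them at a DFT level; bond orders and charges are ours, at B3LYP-D3(BJ)/def2-SVP on the data set's geometries. For the barrier the calculation gives a plain answer: from the hydrogen member to the amino member the barrier in electronic energy at B3LYP-D3/TZVP in the gas phase (above the reactant as the data set optimised it on its own) goes down by 10.5 kcal/mol, from 60.6 kcal/mol to 50.1 kcal/mol.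

Now the two saddle points, side by side. The bond to ask about is the new one, C9-C3. The calculation finds that C9-C3 at the transition state of the hydrogen member, 2.29 Å, and that bond at the transition state of the amino member, 2.29 Å, are about the same. On where each saddle point stands between its two sides, the transition state is central in both members.

Next come the charges, and here by bond order is meant the Wiberg bond order in the IAO basis, by charge the IAO charge, at B3LYP-D3(BJ)/def2-SVP on the data set's geometries. C9 is the neighbour of the changed position, and the calculation finds that the charge on C9 at the transition state of the amino member, -0.06 e, is more negative than that at the transition state of the hydrogen member, 0.01 e. At the other terminus of the new bond, the calculation finds that the charge on C3 at the transition state of the amino member, -0.14 e, is more positive than that at the transition state of the hydrogen member, -0.18 e.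

On the product side the calculation finds that the reaction energy in electronic energy at B3LYP-D3/TZVP in the gas phase (between the molecules of the two sides, each as the data set optimised it on its own) for the amino member, 9.0 kcal/mol, is lower than that for the hydrogen member, 20.4 kcal/mol.

Which charge on C9 goes with which barrier in this pair? In this pair the lower barrier in electronic energy at B3LYP-D3/TZVP in the gas phase goes with the more negative charge on C9 at the transition state.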